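`C[C:4](=O)[C@@:6]1(C)[CH:9]=[CH:3][C:7](c2ccccn2)=[CH:5]1>>C[C:4](=O)[C@H:5]1[C:6](C)=[CH:9][CH:3]=[C:7]1c1ccccn1`

`CC(C)O[C:7]1=[CH:5][C@@:6](C)([C:4](C)=O)[CH:9]=[CH:3]1>>CC(C)O[C:7]1=[CH:3][CH:9]=[C:6](C)[C@@H:5]1[C:4](C)=O`

The two reactions shown share their class: either one, taken from left to right as drawn, is a [1,5]-sigmatropic shift of an acyl group around a cyclopentadiene ring.

The single change between the two structures is the group on C7: a 2-pyridyl ring in the 2-pyridyl member, an isopropoxy group in the isopropoxy member. The 2-pyridyl member joins C7 to the ring carbon next to the pyridine nitrogen; the isopropoxy member joins C7 to the oxygen of its group. On the left-hand side of each reaction stands a five-membered carbon ring in which C6 has four carbon neighbours: two ring atoms, a methyl carbon and C4, the carbonyl carbon of the acyl group. On the right-hand side stands an isomer of the same ring in which the acyl group is bonded to C5, and C6 keeps its methyl group as a ring atom with three neighbours. In both members C4-C5 forms and C4-C6 breaks. In the ring, C6-C9 rises to a double bond and C7-C3 rises to a double bond; C5-C7 drops to a single bond and C3-C9 drops to a single bond. On both sides the changed group is bonded to C7, an atom at one end of C5-C7 and of C7-C3. C7 is a direct ring neighbour of C5, the atom that holds C4 on the right-hand side. C5 stands between C7 and C6, the atom that holds C4 on the left-hand side.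

In the solvent model no structure is relaxed again: reactants and products stand as optimised in the gas phase; two reaction energies within 1.0 kcal/mol of each other are too close to call; otherwise the more negative one is named as the lower; a reaction energy is, for both members, the difference between the reactant and the product, each at its lowest located minimum, left-hand side subtracted from right-hand side; neither the kind of energy nor the level changes: each number is an electronic reaction energy at B3LYP-D3(BJ)/def2-SVP.

In the gas phase the 2-pyridyl member shows a reaction energy of -6.7 kcal/mol, the isopropoxy member one of -2.9 kcal/mol; the 2-pyridyl member's reaction energy is the lower of the two, by 3.8 kcal/mol.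

Taken in a conductor-like polarizable continuum model of toluene, the reaction energy is -6.6 kcal/mol in the 2-pyridyl member's case and -2.8 kcal/mol in the isopropoxy member's: a difference of 3.8 kcal/mol, and the 2-pyridyl member lies lower.

Subtracting the 2-pyridyl member's reaction energy from the isopropoxy member's gives the energy of a formal exchange: the isopropoxy member's reaction forwards, the 2-pyridyl member's backwards.

Putting the conductor-like model of toluene in place of the gas phase shifts the 2-pyridyl member's reaction energy by +0.1 kcal/mol and the isopropoxy member's by +0.1 kcal/mol: the difference stays at +3.8 kcal/mol, the same to the tenth.

For 126 pairs from 121 reactions of the class, a reaction energy shifts by 0.2 kcal/mol in the median, a difference by 0.1 kcal/mol (sizes only); eight in ten differences change by 0.3 kcal/mol at most; a lower member is named in the gas phase in 60 pairs; in the conductor-like model of toluene that member stays lower in 56, gives way in none, and the call is too close in 4; this pair was itself counted.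

For one more pair from the class, the difference in the gas phase serves as the estimate in the conductor-like model of toluene, to within 0.3 kcal/mol eight times out of ten; in 56 of the 60 ranked pairs the lower member stays the same; the 0.1 kcal/mol of a difference compares with 0.2 kcal/mol for a reaction energy on its own: at least double; agreement between the two settings is counted; the accuracy of the continuum model is a separate matter.

The rule holds exactly here: the difference is the same to the tenth at both settings; the ranking is the same both times: the 2-pyridyl member lies lower in the gas phase and in the conductor-like model of toluene.

How often such an estimate holds was counted on some computed cases of the class; for further cases it may hold less often.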